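What becomes of the atoms in this step, and what does the count of molecules on its two sides say?

Start with the groups, as drawn in `CN(C)C(=O)[C@@:6]1([Se@@:2](C)=[O:9])CCC[CH2:1]1>>CN(C)C(=O)[C:6]1=[CH:1]CCC1.C[Se:2][OH:9]`. The left side holds one molecule, built on a ring of five carbon atoms. Ring carbon C6 carries a dimethylamide group and the selenium atom Se2. Se2 in turn bears a methyl group and O9, drawn doubly bonded to it. Next to C6 in the ring stands C1, a methylene carbon, and H1 is one of its two hydrogens. Se2 is drawn as a stereocentre; C6 has a stereo mark only because the label on C1 sets its two identical ring arms apart.

As drawn, from left to right, this step is a selenoxide syn elimination.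

The right side holds two molecules. One is `CN(C)C(=O)[C:6]1=[CH:1]CCC1`, a ring with the dimethylamide group on an alkene carbon, C6. The other is `C[Se:2][OH:9]`, in which O9 now carries the former H1 and a single bond to Se2. Two bonds break: C6-Se2, which takes the selenium off the ring, and H1-C1, which takes the hydrogen off the ring. One bond forms: H1-O9. C1-C6 rises to a double bond. Se2 is not a stereocentre on the right.

Throughout this class one molecule becomes two; the two reaction energies told here are taken between the separate, relaxed molecules of the two sides, as the product side's energy less the reactant side's; the level is B3LYP-D3(BJ)/def2-SVP in the gas phase, for geometries and harmonic frequencies too; 298.15 K, every species an ideal gas at 1 atm. This step's reaction energy: 4.3 kcal/mol in electronic energy, -12.3 kcal/mol in free energy; the correction is -16.6 kcal/mol. -14.7 kcal/mol is the entropy term by itself: splitting one molecule into two trades vibration for translation and rotation; the remaining -1.9 kcal/mol of the correction comes from zero-point energy and thermal enthalpy. Across all classes, over 8,144 computed steps in which one molecule becomes two (none larger than 24 non-hydrogen atoms), the median correction is -15.1 kcal/mol, four in five from -17.1 kcal/mol to -13.3 kcal/mol; a step of an unknown class can go by this: take 15.1 kcal/mol off its electronic reaction energy, give or take 2.0 kcal/mol. The margin is too narrow for some kinds of splitting, though, which take off about 18 kcal/mol. In this class by itself 106 steps are counted: a median correction of -15.1 kcal/mol, with four in five from -16.4 kcal/mol to -14.1 kcal/mol; this step lies under that range. The class's rule gives a further step's reaction energy in free energy as its electronic reaction energy less 15.1 kcal/mol, give or take 1.3 kcal/mol, that range's farthest reach from its median; a margin here is on the correction alone, not on the reaction energy's own accuracy. For this step the count of molecules alone leads to -10.8 kcal/mol, the calculation to -12.3 kcal/mol: a gap of 1.5 kcal/mol, inside the count's margin of 2.0 kcal/mol. With the class's median instead, 4.3 kcal/mol less 15.1 kcal/mol makes -10.8 kcal/mol, 1.5 kcal/mol away from the computed -12.3 kcal/mol, outside the class's margin of 1.3 kcal/mol; on this step neither rule is the closer.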